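What could the forecaster see, and what not? It saw two drawn reactants, one drawn product, the list of bonds that change, and the method to be used; it saw no energy, no length and no bond order. To name the molecules: partner A is `[NH2+:3]=[C-:6]OC(=O)O`, which bears N3 and C6, and partner B is `[H][H]`, which bears Ha and Hb. As drawn, C6 carries a formal negative charge and a double bond to N3, which carries the positive one, and an oxygen links C6 to the carbonic acid group. In the product `[NH2:3][CH2:6]OC(=O)O` the same carbon has two hydrogens and a single bond to N3. From the drawings alone, C6-Ha forms, C6-Hb forms, and Ha-Hb breaks.

The forecaster pictured C6 as a carbene carbon with a filled lone pair and an empty orbital fed by the nitrogen lone pair. It reasoned that the bonding pair of the hydrogen molecule would give into that orbital while the lone pair would push back into the antibonding orbital. The forecaster argued that donation from nitrogen should hamper the uptake of electrons at carbon, so that the barrier should lie above that of a carbene with only one heteroatom neighbour. For the geometry it expected an unsymmetrical arrangement, with Hb the hydrogen that would reach carbon ahead of Ha. The forecaster thought that Ha-Hb would be stretched but still unbroken, and that C6-Hb would still be longer than a finished bond. It judged that the transfer of bond order would stand midway, so the transition state should be central.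

What has to be known before anything else? The course of the path: the path runs in one stage. Then the geometry at its top, where C6, Ha and Hb make a ring of three atoms and N3 stands outside it. How far is Hb from carbon there? The optimised saddle point has C6-Hb at 1.87 Å at the transition state, against C6-Hb at 1.10 Å at the product end of the path. The blind forecast of 1.55 Å for C6-Hb at the transition state is 0.32 Å shorter than the calculated value. The other hydrogen needs its own number, and C6-Ha at the transition state, 1.17 Å, is shorter than C6-Hb, 1.87 Å. The guess that Hb would reach carbon ahead of Ha does not hold, though these atoms are equivalent in the free hydrogen molecule. What of the bond between the two hydrogens? It starts with Ha-Hb at 0.76 Å at the reactant end of the path, and the saddle point shows Ha-Hb at 1.14 Å at the transition state. On that distance, the forecast of 0.98 Å for Ha-Hb is 0.16 Å shorter than the calculated value.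

Lengths do not say how the electrons are shared, and for that a definition is needed: the charges are IAO charges and the bond orders are of Wiberg's kind, in the IAO basis, at B3LYP-D3(BJ)/def2-SVP. At the carbon end, the bond order of C6-Hb at the transition state, 0.52, is smaller than that of C6-Ha, 0.70. Between the hydrogens there remains an Ha-Hb bond order of 0.23 at the transition state, and the link to nitrogen has a C6-N3 bond order of 1.32. Does the hydrogen molecule become polarised? The calculation finds Ha with a charge of 0.03 e at the reactant end of the path and Hb with a charge of -0.04 e. At the top of the path it has Ha with a charge of 0.18 e at the transition state and Hb with a charge of -0.22 e. Between the molecules, partner A has given up 0.04 e of charge at the transition state.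

How far along is each bond, counted against its whole change? For the two bonds to carbon, C6-Ha has made 74% of its change in bond order at the transition state, and C6-Hb has made 56% of its change in bond order. For the third, Ha-Hb has made 76% of its change in bond order. Over the set, the three forming and breaking bonds have made 69% of their change in bond order on average. Where that places the saddle point on the path: the blind forecast that the transition state would be central does not hold: the saddle point is late.

Only now does the height matter, and a height needs a convention: unless something else is named, an energy here is an electronic energy at ωB97M-V/def2-TZVP on geometries from B3LYP-D3(BJ)/def2-SVP in the gas phase, and a barrier is counted from the complex of the two partners. What lies at the other end? The computed path closes with a reaction energy in electronic energy between the minima at the two ends of the path at ωB97M-V/def2-TZVP//B3LYP-D3(BJ)/def2-SVP in the gas phase that comes to -56.0 kcal/mol. How much does the climb depend on the functional? On the geometry level itself the result is a barrier of 28.3 kcal/mol in electronic energy above the complex of the two partners at B3LYP-D3(BJ)/def2-SVP in the gas phase. A second functional yields a barrier of 36.8 kcal/mol in electronic energy above the complex of the two partners at M06-2X/def2-TZVP//B3LYP-D3(BJ)/def2-SVP in the gas phase. The value to be judged is a barrier of 35.9 kcal/mol in electronic energy above the complex of the two partners at ωB97M-V/def2-TZVP//B3LYP-D3(BJ)/def2-SVP in the gas phase. The blind forecast of 26.0 kcal/mol for the barrier in electronic energy above the complex of the two partners at ωB97M-V/def2-TZVP//B3LYP-D3(BJ)/def2-SVP in the gas phase lies 9.9 kcal/mol under the calculated value.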